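What can be read off the drawings before any energy is asked for? The dipole `Br[C:7]#[N+:9][O-:6]` carries a bromine on C7, and its O6 bears the formal negative charge next to the positive N9. In the quinone `O=C1C=C(Br)C(=O)[CH:2]=[CH:3]1` the reacting carbons C2 and C3 each bear one hydrogen and each sit beside a carbonyl group; the ring's bromine stands on the other double bond. C7-C3 forms and O6-C2 forms, so a five-membered ring closes onto the six-membered one in `O=C1C=C(Br)C(=O)[C@H]2ON=C(Br)[C@@H]12`.

How high should the climb be? The forecaster reasoned that two flanking carbonyl groups put the alkene's empty orbital low, so that the dipole's filled orbital should interact strongly with it. It thought the bromine on the dipole would weaken that interaction slightly, and that the remote bromine should matter little. For the energy released, the forecaster argued that two pi bonds would be traded for two sigma bonds, and it expected lost conjugation in the quinone to count against that gain.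

A number needs its convention stated: what follows is electronic energy at ωB97M-V/def2-TZVP on geometries from B3LYP-D3(BJ)/def2-SVP in the gas phase wherever nothing else is named, with each barrier counted from the separated molecules. With that fixed, the saddle point stands at a barrier of 7.1 kcal/mol in electronic energy above the separated molecules at ωB97M-V/def2-TZVP//B3LYP-D3(BJ)/def2-SVP in the gas phase. On the climb: the blind forecast of 11.0 kcal/mol for the barrier in electronic energy above the separated molecules at ωB97M-V/def2-TZVP//B3LYP-D3(BJ)/def2-SVP in the gas phase came out 3.9 kcal/mol too high. For the product side the calculation finds a -47.3 kcal/mol reaction energy in electronic energy between the separate, relaxed molecules of the two sides at ωB97M-V/def2-TZVP//B3LYP-D3(BJ)/def2-SVP in the gas phase. The blind forecast of -42.0 kcal/mol for the reaction energy in electronic energy between the separate, relaxed molecules of the two sides at ωB97M-V/def2-TZVP//B3LYP-D3(BJ)/def2-SVP in the gas phase came out 5.3 kcal/mol too high.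

Which kind of energy is meant? For the vibrational ground level, going from electronic energy to electronic energy with zero-point energy at B3LYP-D3(BJ)/def2-SVP in the gas phase moves the barrier, counted from the separated molecules, by 0.5 kcal/mol, which counts as about the same. One kind further, going from electronic energy to enthalpy at B3LYP-D3(BJ)/def2-SVP in the gas phase moves the barrier, counted from the separated molecules, by 0.2 kcal/mol, which counts as about the same. Then comes free energy: going from electronic energy to free energy (harmonic, 1 atm) at B3LYP-D3(BJ)/def2-SVP in the gas phase raises the barrier, counted from the separated molecules, by 13.0 kcal/mol. With the low modes treated after Grimme, the same saddle point has a barrier of 20.4 kcal/mol in free energy (low modes after Grimme, 1 atm) above the separated molecules at ωB97M-V/def2-TZVP//B3LYP-D3(BJ)/def2-SVP in the gas phase. What does the standard state say? It fixes the concentration at which every species is counted, one mole per litre for dissolved species against one atmosphere of pressure for a gas. In the molar convention the result is a barrier of 18.5 kcal/mol in free energy (low modes after Grimme, 1 M) above the separated molecules at ωB97M-V/def2-TZVP//B3LYP-D3(BJ)/def2-SVP in the gas phase.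

What do other levels give on the same geometries? Side by side, keeping the structures of the saddle point and of the minima on both sides as B3LYP-D3(BJ)/def2-SVP gave them, the barrier in electronic energy above the separated molecules in the gas phase is 2.2 kcal/mol at B3LYP-D3(BJ)/def2-SVP, 8.5 kcal/mol at B3LYP/6-31G(d), 0.1 kcal/mol at B3LYP-D3(BJ)/6-31G(d), 2.5 kcal/mol at PBE0-D3(BJ)/def2-SVP and 7.1 kcal/mol at ωB97M-V/def2-TZVP. Against the geometry's own level, going from B3LYP-D3(BJ)/def2-SVP to B3LYP/6-31G(d)//B3LYP-D3(BJ)/def2-SVP, in electronic energy in the gas phase, raises the barrier, counted from the separated molecules, by 6.4 kcal/mol. With the dispersion term kept, going from B3LYP-D3(BJ)/def2-SVP to B3LYP-D3(BJ)/6-31G(d)//B3LYP-D3(BJ)/def2-SVP, in electronic energy in the gas phase, lowers the barrier, counted from the separated molecules, by 2.1 kcal/mol. With the other functional, going from B3LYP-D3(BJ)/def2-SVP to PBE0-D3(BJ)/def2-SVP//B3LYP-D3(BJ)/def2-SVP, in electronic energy in the gas phase, moves the barrier, counted from the separated molecules, by 0.4 kcal/mol, which counts as about the same.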